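Faced with `C[C:5](=[O:1])[C@H:7](C(F)F)[SiH:2](C)C>>C/[C:5]([O:1][SiH:2](C)C)=[CH:7]\C(F)F`, the forecaster thought of a silicon group moving across a carbonyl from carbon C7 to oxygen O1. The step drawn here, read from left to right, is a 1,3-shift of a silyl group from carbon to oxygen.

Read the drawing atom by atom. In the reactant, Si2 is bonded to C7 and carries two methyl groups and a hydrogen. C7 also carries a hydrogen and the difluoromethyl group, and it is joined to C5. C5 carries a methyl group and is double-bonded to O1. In the product, Si2 sits on O1 and keeps its two methyl groups and its hydrogen. The Si2-C7 bond breaks and the new Si2-O1 bond forms. Meanwhile C5-O1 drops to a single bond and C7-C5 rises to a double bond. The stereocentre drawn at C7 is gone, and the new double bond is drawn with a defined geometry.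

The forecaster pictured one concerted event with silicon between its old carbon and its new oxygen. A silicon with two methyl groups and a hydrogen should be small and should accept a fifth contact readily, which would keep the barrier down. The forecaster reasoned that the fluorines would stabilise negative charge building on C7 as the bond to silicon loosened. The forecaster assumed that the product would be clearly more stable than the reactant and that this pull would lower the barrier somewhat. The forecaster judged that the barrier would be moderate. For the geometry, both exchanging bonds should be substantially formed at the saddle point. The breaking bond would be clearly stretched, and the forming bond would still lie well beyond its final length. The forecaster concluded that bond breaking and bond making would be comparably advanced and that the difluoromethyl group would balance the pull toward the product, so that the transition state should be central.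

Now to the calculation, and to the geometry of the crossing. It locates a transition state with a single imaginary frequency of 352i cm-1. That motion is shared out between the two silicon contacts. Of the stretching of the two forming and breaking bonds in the imaginary mode, Si2-O1 makes up 40%, and of the stretching of the two forming and breaking bonds in the imaginary mode, Si2-C7 makes up 60%.

Take the bond that breaks. The starting structure has Si2-C7 measuring 1.94 Å at the reactant end of the path. The optimised transition state has Si2-C7 measuring 2.28 Å at the transition state. For this bond, the forecast of 2.25 Å for Si2-C7 is 0.03 Å shorter than the calculated value and counts as a hit.

The oxygen side comes next, and the same structure has Si2-O1 measuring 1.97 Å. The forecast of 2.05 Å for Si2-O1 is 0.08 Å longer than the calculated value and counts as a hit. The path ends with Si2-O1 measuring 1.70 Å at the product end of the path.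

Lengths give the positions of the atoms. How far has each bond come in electronic terms? Bond orders are Wiberg bond orders in the IAO basis and charges are IAO charges, at B3LYP-D3(BJ)/def2-SVP. The two silicon contacts at the crossing carry a bond order of 0.43 for Si2-O1 at the transition state and a bond order of 0.37 for Si2-C7. Si2-O1 has covered 57% of the way to its product bond order, and Si2-C7 has covered 54% of the way to its product bond order. The carbon frame is moving in the same structure, with a bond order of 1.27 for C7-C5 and a bond order of 1.44 for C5-O1. Back on the two silicon bonds, on average the two forming and breaking bonds stand at 55% of their change in bond order, and the calculation gives a synchronicity of 0.97 at the transition state. The blind forecast that the transition state would be central holds: this is a central transition state. Along the path the bonds change in one stage.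

A chemist also wants to see where the charge sits on the atoms that trade partners. Silicon goes from 0.96 e on Si2 at the reactant end of the path to 1.05 e on Si2 at the transition state. Oxygen goes from -0.41 e on O1 at the reactant end of the path to -0.46 e on O1 at the transition state.

That leaves the energy, the number that matters to anyone thinking of running this step. For what follows, energies are given in electronic energy at PBE0-D3(BJ)/def2-SVP//B3LYP-D3(BJ)/def2-SVP in the gas phase, unless something else is named, and a barrier is counted from the minimum at the reactant end of the path. Over the whole step the calculation has a reaction energy in electronic energy between the minima at the two ends of the path at PBE0-D3(BJ)/def2-SVP//B3LYP-D3(BJ)/def2-SVP in the gas phase that comes to -5.1 kcal/mol. The climb to the crossing comes out as a barrier of 28.3 kcal/mol in electronic energy above the minimum at the reactant end of the path at PBE0-D3(BJ)/def2-SVP//B3LYP-D3(BJ)/def2-SVP in the gas phase. The blind forecast of 29.0 kcal/mol for the barrier in electronic energy above the minimum at the reactant end of the path at PBE0-D3(BJ)/def2-SVP//B3LYP-D3(BJ)/def2-SVP in the gas phase lies 0.7 kcal/mol over the calculated value and counts as a hit.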